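`CS[C:6](=[S:2])[O:7][c:3]1cccc(-c2c(F)c(F)c(F)c(F)c2F)c1`

A: C3-S2 has to be made and C3-O7 has to be broken in `CS[C:6](=[S:2])[O:7][c:3]1cccc(-c2c(F)c(F)c(F)c(F)c2F)c1>>CS[C:6]([S:2][c:3]1cccc(-c2c(F)c(F)c(F)c(F)c2F)c1)=[O:7]`. As drawn, from left to right, this step is a 1,3 shift of an aryl group from oxygen to sulfur in O-aryl thiono compounds.

B: Read me the left side.

A: On the left, C3 is a ring carbon joined to O7, and O7 is joined to C6. C6 carries S2 by a double bond and also holds a methylthio group. The pentafluorophenyl group stands on the same ring, meta to C3.

B: And the right side.

A: There C3 is joined to S2, S2 is joined to C6, and C6 carries O7 by a double bond, with the methylthio group still in place. The meta relation on the ring is the same on both sides.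

B: O7 and S2 stay on C6 in the drawing, then.

A: They stay, yet their drawn orders trade places. O7-C6 rises to a double bond and C6-S2 drops to a single bond.

B: And the rings themselves.

A: The molecule carries two rings of six carbon atoms each, joined by one bond, and the fluorinated ring holds five fluorine atoms. Neither ring opens as drawn.

B: So the group that travels is the ring of C3, from O7 to S2. Fix the terms, then we walk the path.

A: Here the level is B3LYP-D3(BJ)/def2-SVP in the gas phase, energies are told in electronic energy and a barrier is measured from the minimum at the reactant end of the path, save where something else is named. By bond order is meant the Wiberg bond order in the IAO basis, by charge the IAO charge.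

B: Look at C3-S2 and C3-O7 at the opening of the stretch in which the bonds change. Where do the atoms stand there, and at what energy?

A: Once 1% of the stretch of the path in which the bonds change lies behind, the electronic energy at B3LYP-D3(BJ)/def2-SVP in the gas phase has come to 15.9 kcal/mol above the minimum at the reactant end of the path; C3-S2 measures 2.61 Å (bond order 0.06), C3-O7 measures 1.46 Å (0.89).

B: How high does the path go?

A: The calculation finds a barrier of 40.1 kcal/mol in electronic energy above the minimum at the reactant end of the path at B3LYP-D3(BJ)/def2-SVP in the gas phase. Beside it stands a barrier of 41.4 kcal/mol in electronic energy above the minimum at the reactant end of the path at ωB97M-V/def2-TZVP//B3LYP-D3(BJ)/def2-SVP in the gas phase.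

B: At what point of the stretch does the top lie?

A: The transition state lies at 48% of the stretch of the path in which the bonds change.

B: How far have C3-S2 and C3-O7 come in bond order at that top, as a pair?

A: The two forming and breaking bonds have made 53% of their change in bond order at the transition state, on average: by that measure (under 40% early, over 60% late) it is central; where it lies on the way, in per cent of the stretch, is another measure. The path has a single stage.

B: Now the end of the stretch. How long are C3-S2 and C3-O7 there, and what energy goes with them?

A: Once 100% of the stretch of the path in which the bonds change lies behind, the electronic energy at B3LYP-D3(BJ)/def2-SVP in the gas phase has come to 10.9 kcal/mol above the minimum at the reactant end of the path; C3-S2 measures 1.96 Å (bond order 0.95), C3-O7 measures 2.29 Å (0.03). At 100% of that stretch the path is not yet at its end: the energy there lies 24.1 kcal/mol above the minimum at the product end of the path. The step carries a reaction energy of -13.2 kcal/mol in electronic energy between the minima at the two ends of the path at B3LYP-D3(BJ)/def2-SVP in the gas phase.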